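`N#C[C:3]#[C:2][CH2:4][B:8]1OCCO1.[CH2:6]=[O:7]`

Three bonds are on my list. C3-C6 forms. B8-O7 forms. C4-B8 breaks. I write the step down as drawn: `N#C[C:3]#[C:2][CH2:4][B:8]1OCCO1.[CH2:6]=[O:7]>>N#C[C:3](=[C:2]=[CH2:4])[CH2:6][O:7][B:8]1OCCO1`. As drawn, from left to right, this step is a propargylboration of an aldehyde, in which the far end of the triple bond takes the carbonyl carbon over a ring of six.

Now I read the partners one at a time. The boron partner is `N#C[C:3]#[C:2][CH2:4][B:8]1OCCO1`. B8 stands in a five-membered ring with two oxygens and a two-carbon bridge. B8 also carries the methylene carbon C4. C4 is bonded to C2. C2 and C3 share the triple bond. C3 carries the cyano group. The other partner is `[CH2:6]=[O:7]`, with C6 doubly bonded to O7.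

Then the right side: `N#C[C:3](=[C:2]=[CH2:4])[CH2:6][O:7][B:8]1OCCO1`. O7 now bridges C6 and B8. C6 hangs on C3. B8 now has three oxygens around it, and its ring stays whole. C2 carries two double bonds, one to C3 and one to C4. C2-C4 rises to a double bond. O7-C6 drops to a single bond. C3-C2 is drawn triple on the left and double on the right. Walking round the reacting atoms, I get B8, O7, C6, C3, C2, C4 and back to B8. That is the ring. What stays open is where the barrier stands and how the bonds share out the change. I take each question as the path reaches it.

Two conventions come in here. Energies are given in electronic energy at B3LYP-D3(BJ)/def2-SVP in the gas phase and a barrier is counted from the complex of the two partners, unless something else is named. Bond orders are Wiberg bond orders in the IAO basis and charges are IAO charges.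

My eyes go to B8, O7, C3, C6 and C4. Once 25% of the stretch of the path in which the bonds change lies behind, the electronic energy at B3LYP-D3(BJ)/def2-SVP in the gas phase has come to 6.8 kcal/mol above the complex of the two partners; C3-C6 measures 2.87 Å (bond order 0.04), B8-O7 measures 1.80 Å (0.42), C4-B8 measures 1.64 Å (0.83).

Where does the transition state lie? The transition state lies at 61% of the stretch of the path in which the bonds change. How high is it? Reaching it takes an 11.2 kcal/mol barrier at B3LYP-D3(BJ)/def2-SVP in the gas phase, in electronic energy, above the complex of the two partners. Beside it stands a 13.1 kcal/mol barrier at ωB97M-V/def2-TZVP//B3LYP-D3(BJ)/def2-SVP in the gas phase, in electronic energy, above the complex of the two partners.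

How far have the three bonds come there? At the transition state the three forming and breaking bonds stand, on average, at 43% of their change in bond order; under 40% counts as early and over 60% as late, so it is central; the per cent of the stretch measures something else, the place on the way. How does B8-O7 stand against the other two there? At the transition state, C3-C6 is less advanced than B8-O7. At the transition state, C4-B8 is less advanced than B8-O7.

Do the bonds change together or one after the other? Along the path B8-O7 changes before C3-C6. Along the path C4-B8 lags behind B8-O7. Along the path C4-B8 and C3-C6 change together. Where does each bond reach the middle of its change? B8-O7 has made half of its change by 45% of the stretch of the path in which the bonds change, C3-C6 has made half of its change by 71% of that stretch, and C4-B8 has made half of its change by 69% of that stretch. The path has a single stage.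

Now I turn to C3, C6, B8 and C4 once more. Once 100% of the stretch of the path in which the bonds change lies behind, the electronic energy at B3LYP-D3(BJ)/def2-SVP in the gas phase has come to 19.4 kcal/mol below the complex of the two partners; C3-C6 measures 1.57 Å (bond order 0.91), B8-O7 measures 1.37 Å (1.08), C4-B8 measures 2.41 Å (0.08).

From the point at 100% of that stretch the energy has 16.0 kcal/mol yet to fall to the minimum at the product end of the path. For the step as a whole I write down a -35.4 kcal/mol reaction energy at B3LYP-D3(BJ)/def2-SVP in the gas phase, in electronic energy, between the minima at the two ends of the path.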